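`CO[C@@H:6]1[C:8](=O)[CH:2]=[C:9]1F`

The bonds to be made and broken, C8-C6 among them, come straight off the atom labels in this drawing: `CO[C@@H:6]1[C:8](=O)[CH:2]=[C:9]1F>>CO/[CH:6]=[C:9](\F)[CH:2]=[C:8]=O`. As drawn, from left to right, this step is an electrocyclic ring opening of a cyclobutenone to a vinylketene.

The starting material is a four-membered carbon ring made up of C6, C8, C2 and C9, with C6 joined to both C8 and C9. C8 is the ketone carbon and carries the oxygen outside the ring. C2 bears one hydrogen and is double-bonded to C9. C9 carries the fluorine. C6 is the one saturated ring carbon: it holds a methoxy group and a hydrogen, and it is the stereocentre of the molecule, drawn with a defined configuration.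

One bond breaks outright: C8-C6, the ring bond between the ketone carbon and the carbon with the methoxy group. That cut opens the ring, and no two atoms that stand apart in the reactant become bonded. The three remaining ring bonds change their order in the same step. C8-C2 rises to a double bond, C9-C6 rises to a double bond, and C2-C9 drops to a single bond.

The product is an open chain of four carbons running C6, C9, C2, C8. C8 now has double bonds on both sides, one to its oxygen and one to C2, which still bears its hydrogen. C9 holds the fluorine and is double-bonded to C6. C6 holds the methoxy group and its hydrogen, and it is a stereocentre no longer.

In this class one molecule passes through the saddle point; level, geometries and harmonic frequencies: B3LYP-D3(BJ)/def2-SVP, gas phase; both barriers count from the reactant at its lowest located minimum. Added here is the change in zero-point energy, the energy that a molecule's vibrations keep even at absolute zero. In electronic energy 18.7 kcal/mol, with zero-point energy 17.2 kcal/mol: this reaction's correction comes to -1.5 kcal/mol. Over 606 counted reactions of the class: a median of -1.7 kcal/mol, -1.9 kcal/mol to -1.5 kcal/mol for four in five. For a further reaction of the class: its electronic barrier less 1.7 kcal/mol, margin 0.2 kcal/mol: enough in at least four of five counted reactions. Here: 18.7 kcal/mol less 1.7 kcal/mol leaves 17.0 kcal/mol, against 17.2 kcal/mol computed: 0.2 kcal/mol apart, inside the margin.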